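`O=[C:5]1[O:9][C@@H:8]2[CH:3]=[CH:7][C@@:6]1(C(F)(F)F)[C:4](C(F)(F)F)=[CH:10]2>>O=[C:5]=[O:9].FC(F)(F)[c:6]1[cH:7][cH:3][cH:8][cH:10][c:4]1C(F)(F)F`

`CS[C:4]1=[CH:10][C@@H:8]2[O:9][C:5](=O)[C@@:6]1(C(F)(F)F)[CH:7]=[CH:3]2>>O=[C:5]=[O:9].CS[c:4]1[c:6](C(F)(F)F)[cH:7][cH:3][cH:8][cH:10]1`

Read from left to right, both reactions drawn here are of one class: each is a retro-Diels-Alder loss of carbon dioxide from the bicyclic adduct of a 2-pyrone and an alkyne.

What stays the same in the trifluoromethyl member and the methylthio member is the bicyclic skeleton and the way it comes apart. Each starting molecule has two bridgehead carbons, C6 and C8, joined by three bridges of two atoms each, and any two bridges make a six-membered ring with the bridgeheads. One bridge is the lactone unit: C5, which carries the carbonyl oxygen, and the ring oxygen O9. The other two bridges are the carbon-carbon double bonds C7-C3 and C4-C10, with C7 and C4 bonded to C6, and C3 and C10 bonded to C8. C6 carries a trifluoromethyl group in each member, and C8 carries a hydrogen.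

As drawn, two bonds break and none forms: C6-C5 and C8-O9. These are the two single bonds that tie the lactone bridge to the bridgeheads. O9-C5 rises to a double bond, and the bridge leaves as carbon dioxide. The six remaining carbons, C3, C4, C6, C7, C8 and C10, make up a benzene ring.

The one group that is changed stands on C4: a trifluoromethyl group in the trifluoromethyl member, a methylthio group, attached through sulfur, in the methylthio member. C4 belongs to neither breaking bond. It is bonded directly to C6, which places the group next to an atom that loses a bond. Carbon dioxide comes from each member. The benzene product of the trifluoromethyl member has trifluoromethyl groups on the neighbouring carbons C6 and C4; that of the methylthio member has the trifluoromethyl group on C6 and the methylthio group on C4.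

The energies in both media rest on the geometries optimised in the gas phase; electronic energy and the level B3LYP-D3(BJ)/def2-SVP apply to every barrier here; at 1.0 kcal/mol or less a gap counts as too close to call; for either member a barrier is the height above the reactant at its lowest located minimum. In the gas phase the barrier is 15.0 kcal/mol for the trifluoromethyl member and 13.5 kcal/mol for the methylthio member; between the two lies a gap of 1.5 kcal/mol, the methylthio member being the lower. For the trifluoromethyl member the barrier in a conductor-like polarizable continuum model of acetonitrile is 14.4 kcal/mol, for the methylthio member it is 11.7 kcal/mol; the gap is 2.7 kcal/mol, and the lower barrier is the methylthio member's. The trifluoromethyl member's barrier moves by -0.6 kcal/mol from the gas phase to the conductor-like model of acetonitrile, the methylthio member's by -1.8 kcal/mol; the methylthio member's barrier less the trifluoromethyl member's makes a gap of -1.5 kcal/mol before the change and of -2.7 kcal/mol after, a move of 1.2 kcal/mol. Taking the counted pairs of the class together, 329 pairs of 247 reactions, a gap moves by 0.4 kcal/mol in the median where a barrier moves by 1.0 kcal/mol (sizes alone), and by 0.7 kcal/mol or less in eight pairs of ten; the order that is called in the gas phase, in 129 pairs, stands in the conductor-like model of acetonitrile in 109, is turned round in none and is too close to call in 20; this pair is among those counted. When a further pair of the class is taken up, take the gap in the gas phase as the estimate of the gap in the conductor-like model of acetonitrile, usually to within 0.7 kcal/mol; against a gap's 0.4 kcal/mol, a barrier's own median move is 1.0 kcal/mol: twice as much or more; these numbers are on the change of medium alone, not on how true the continuum model is. The gap of this pair moves by 1.2 kcal/mol, which lies beyond the 0.7 kcal/mol that covers eight cases of ten; the order of the two holds, with the methylthio member the lower in the gas phase as in the conductor-like model of acetonitrile.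

How often such an estimate holds was counted on some computed cases of the class; for further cases it may hold less often.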